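Notes to self on the acyl-type shift in `[H]/N=[C:1](/C)[NH:9][C:6](=[O:5])O`. Bonds to track: C1-O5 forms and N9-C1 breaks. In the drawn structures N9-C6 rises to a double bond, and C6-O5 drops to a single bond. Net effect: the amidine carbon C1, which carries the methyl group and the imine nitrogen, leaves N9 and ends up on O5, giving `[H]/N=C(/C)O/C(O)=N/[H]`. With labels the whole thing is `[H]/N=[C:1](/C)[NH:9][C:6](O)=[O:5]>>[H]/N=[C:1](/C)[O:5]/[C:6](O)=[N:9]/[H]`.

Connectivity check. In the reactant C1 is bonded to N9, N9 to C6, and C6 to O5. C1 and O5 are therefore the two ends of a chain of four atoms. At the saddle point the reacting atoms C1, N9, C6 and O5 form a ring of four atoms. The hydroxyl group on C6 and the hydrogen on N9 stay where they are; no hydrogen moves in this step.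

The stationary points were optimised at B3LYP-D3(BJ)/def2-SVP in the gas phase; the other levels are single points on those structures. Questions for these notes: how high is the barrier for carrying C1 across from N9 to O5? How much does that number move when the level changes? And what does the product end cost?

Convention for everything below: barriers are counted from the minimum at the reactant end of the path; unless something else is named they are given in electronic energy, in the gas phase, at B3LYP-D3(BJ)/def2-SVP.

Barriers: with the saddle point and the minima on both sides kept as optimised at B3LYP-D3(BJ)/def2-SVP, the barrier in electronic energy above the minimum at the reactant end of the path in the gas phase comes to 56.3 kcal/mol at M06-2X/def2-TZVP, 54.4 kcal/mol at ωB97M-V/def2-TZVP and 55.5 kcal/mol at B3LYP-D3(BJ)/def2-SVP.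

Reaction energies next, geometry's own level to start with. The calculation gives a reaction energy of 26.5 kcal/mol in electronic energy between the minima at the two ends of the path at B3LYP-D3(BJ)/def2-SVP in the gas phase. The next functional gives a reaction energy of 23.6 kcal/mol in electronic energy between the minima at the two ends of the path at M06-2X/def2-TZVP//B3LYP-D3(BJ)/def2-SVP in the gas phase. The third gives a reaction energy of 24.2 kcal/mol in electronic energy between the minima at the two ends of the path at ωB97M-V/def2-TZVP//B3LYP-D3(BJ)/def2-SVP in the gas phase.

Now the shifts in the barrier, same order of levels. In the calculation, going from B3LYP-D3(BJ)/def2-SVP to M06-2X/def2-TZVP//B3LYP-D3(BJ)/def2-SVP, in electronic energy in the gas phase, moves the barrier, counted from the minimum at the reactant end of the path, by 0.8 kcal/mol, which counts as about the same. For the other functional, going from B3LYP-D3(BJ)/def2-SVP to ωB97M-V/def2-TZVP//B3LYP-D3(BJ)/def2-SVP, in electronic energy in the gas phase, lowers the barrier, counted from the minimum at the reactant end of the path, by 1.1 kcal/mol.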